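Groups at the reacting atoms, straight from the drawing: `CC[C:2](=[O:8])[CH-:6][N+:3]#[C:4]c1c(F)c(F)c(F)c(F)c1F>>CC[c:2]1[o:8][c:4](-c2c(F)c(F)c(F)c(F)c2F)[n:3][cH:6]1`. As drawn, from left to right, this step is a ring closure of a C-acyl nitrile ylide to an oxazole. On the left, C2 is a ketone carbon: it carries an ethyl group, a double bond to O8 and a single bond to C6. C6 bears one hydrogen and the formal negative charge, and it stands between C2 and N3. N3 carries the formal positive charge and a triple bond to C4. The remaining substituent on C4 is the pentafluorophenyl group. Read as a chain, the reacting atoms run O8, C2, C6, N3, C4, so joining the two ends closes a five-membered ring. On the right stands the neutral oxazole, with no formal charges left in the drawing. Its ring holds O8 and N3 with C4 between them on one side, and C2 and C6 between them on the other. C4-O8 forms, the one new bond of the drawing, and no bond breaks. C2-O8 drops to a single bond. C6-C2 gains double-bond character. C4-N3, triple on the left, is a double bond in a Kekulé drawing of the oxazole. C4 now has three neighbours: O8, N3 and the aryl carbon.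

The structures are the gas-phase ones throughout, and a solvent model is laid on them in single-point calculations; every barrier here is an electronic energy at B3LYP-D3(BJ)/def2-SVP; every barrier is taken from the reactant at its lowest located minimum. For this step a barrier of 2.7 kcal/mol in the gas phase stands beside one of 3.6 kcal/mol in a conductor-like polarizable continuum model of toluene, a shift of +0.9 kcal/mol with the change of medium. Taking the 38 counted steps of the class together, the median shift of the barrier is +0.6 kcal/mol; eight of ten lie between +0.3 kcal/mol and +0.9 kcal/mol; this step, itself counted, lies at the upper edge of that span. Turning to a further step of this class, the barrier in the gas phase plus 0.6 kcal/mol serves as the estimate of the one in the conductor-like model of toluene, in most cases within 0.3 kcal/mol (so far does the span reach from its median); what the margin covers is the shift's spread among the counted steps, not a model's error. Carried out on this step, the rule gives 2.7 kcal/mol plus 0.6 kcal/mol, that is 3.3 kcal/mol; the barrier computed in the conductor-like model of toluene is 3.6 kcal/mol; the two lie 0.3 kcal/mol apart, inside the margin; the barrier in the gas phase, left as it is, lies 0.9 kcal/mol from the value computed in the conductor-like model of toluene.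

How often such an estimate holds was counted on some computed cases of the class; for further cases it may hold less often.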